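What does it take to join the two methylene ends of a protonated ketone that carries a trifluoromethyl group on each vinyl arm? The step in question is `[OH+]=C([C:7](C(F)(F)F)=[CH2:5])[C:1](C(F)(F)F)=[CH2:2]>>OC1=[C:1](C(F)(F)F)[CH2:2][CH2:5][C+:7]1C(F)(F)F`. The step drawn here, read from left to right, is a Nazarov cyclisation.

In the reactant, the central carbon bears the protonated oxygen, which holds the formal positive charge, and is bonded to C1 and C7. Each of these two carbons carries a trifluoromethyl group and a double bond to a methylene end: C2 on C1, C5 on C7. The product is a five-membered ring. Its members are the central carbon, now bearing a hydroxyl group, then C1, C2, C5 and C7. The positive charge stands on C7 in the product, and a new double bond joins the hydroxyl carbon to C1.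

One bond forms, C5-C2. C5-C7 drops to a single bond, and so does C1-C2. The carbon-oxygen double bond also becomes single. Each reacting end stands next to a carbon bearing a trifluoromethyl group. How close must the two ends come at the transition state, and do they stay alike in charge as they meet?

The optimised geometry shows C5-C2 measuring 2.07 Å at the transition state, next to C5-C2 measuring 1.53 Å at the product end of the path. The structure carries a single imaginary frequency of 450i cm-1. How far have the bonds changed at this point? The charges are IAO charges and the bond orders are of Wiberg's kind, in the IAO basis, at B3LYP-D3(BJ)/def2-SVP. C5-C2 stands at 43% of its change in bond order at the transition state, with a bond order of 0.45 for C5-C2. The two drawn double bonds of the arms have a bond order of 1.41 for C5-C7 and a bond order of 1.43 for C1-C2. For the charges, the calculation starts from C5 with a charge of -0.13 e at the reactant end of the path and C2 with a charge of -0.13 e. Next come C5 with a charge of -0.16 e at the transition state and C2 with a charge of -0.17 e.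

Where between reactant and product does this structure lie? The saddle point is central, and the path runs in one stage.

How high is the climb? The level is ωB97M-V/def2-TZVP//B3LYP-D3(BJ)/def2-SVP in the gas phase and the energies are given in free energy (low modes after Grimme, 1 M), unless something else is named; a barrier is counted from the minimum at the reactant end of the path. The ring closure has a barrier of 19.3 kcal/mol in free energy (low modes after Grimme, 1 M) above the minimum at the reactant end of the path at ωB97M-V/def2-TZVP//B3LYP-D3(BJ)/def2-SVP in the gas phase. What does a polar continuum do to this climb? Going from the gas phase to the SMD (solvation model based on density) continuum model of acetonitrile at B3LYP-D3(BJ)/def2-SVP, in electronic energy, lowers the barrier, counted from the reactant at its lowest located minimum, by 7.0 kcal/mol. Where, finally, does the step end? The gas-phase path closes with a reaction energy in free energy (low modes after Grimme, 1 M) between the minima at the two ends of the path at ωB97M-V/def2-TZVP//B3LYP-D3(BJ)/def2-SVP in the gas phase that comes to -2.9 kcal/mol.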